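In `CC(C)C[C@@H:5]([CH:2]=[CH2:8])[O:3][C:7]#[N:1]>>CC(C)C/[CH:5]=[CH:2]/[CH2:8][N:1]=[C:7]=[O:3]`, one bond has to be made and one has to be broken: N1-C8 forms and O3-C5 breaks. Read along the reactant, the six labelled atoms lie in an open chain, N1, C7, O3, C5, C2, C8, with a triple bond at one end and a double bond at the other. The new bond joins the two termini of that chain, and the bond that is lost lies at its centre. The four remaining bonds of the chain stay in place as connections, and each of them changes its drawn order. On the heteroatom side, N1-C7 drops to a double bond and C7-O3 rises to a double bond. C7 keeps both of its neighbours and ends up with a double bond to each. On the carbon side, C2-C8 drops to a single bond and C5-C2 rises to a double bond. The alkene of the reactant, drawn at the chain terminus, is thereby shifted by one position along the three-carbon unit. C5, which carries the oxygen in the reactant, becomes an alkene carbon bearing one hydrogen and the isobutyl group. C8, a methylene end in the reactant, remains a methylene group and is bonded to N1 in the product. No bond within the isobutyl group changes. The stereocentre drawn at C5 is lost, and the new double bond is drawn trans. No atom is gained or lost, so reactant and product are isomers, and neither carries a formal charge. At the saddle point between them, the reacting atoms form a ring of six atoms. The drawn structures settle the bookkeeping of this step and leave the height of that saddle point open. Each number in a solvent rests on single points at the gas-phase geometries, in electronic energy at B3LYP-D3(BJ)/def2-SVP, and is set against the gas phase; the barrier is counted from the minimum at the reactant end of the path; up to 0.5 kcal/mol counts as about the same. The calculation finds a barrier of 11.9 kcal/mol in the gas phase. For acetonitrile, the conductor-like model lowers the barrier by 1.7 kcal/mol; SMD lowers it by 2.4 kcal/mol. For toluene, the conductor-like model lowers the barrier by 0.9 kcal/mol; SMD lowers it by 1.5 kcal/mol. Of the two solvents in the conductor-like model, acetonitrile gives the lower barrier, by 0.8 kcal/mol. By charge is meant the IAO charge. The labelled atoms are, as drawn, N1 and C7 of the cyano group, the oxygen O3 between C7 and C5, and the three carbons C5, C2 and C8 of the allyl unit; at them N1-C8 forms, O3-C5 breaks, C7-O3 and C5-C2 each rise to a double bond, N1-C7 drops to a double bond and C2-C8 drops to a single bond. The labelled atoms bear about as much charge, whatever its sign, at the transition state as at the reactant end of the path. In every 100 steps computed alike whose labelled atoms bear about as much charge, signs aside, at the transition state, acetonitrile in the conductor-like model lowers the barrier in 51, raises it in 16 and leaves it about the same in 33: this step belongs to the 51 with the lower barrier; in SMD acetonitrile lowers this step's barrier.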